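Trust only the drawing at first: `c1cc([C:1]2=[CH:3][C@H:5]([B:7]3OCCO3)[CH:4]=[CH:2]2)co1>>c1cc([C:1]2=[CH:2][C@@H:4]([B:7]3OCCO3)[CH:5]=[CH:3]2)co1`. The molecule holds three rings, each of five atoms: a carbon ring, a furan ring and a ring of boron, two oxygens and two carbons. C5 carries B7 and one hydrogen. C3 and C4 flank C5, each with one hydrogen. C2 stands next to C4 and has one hydrogen too, and C1, between C2 and C3, bears the furan ring. What must change? B7-C4 forms and B7-C5 breaks. In the drawing C5-C3 rises to a double bond, C2-C1 rises to a double bond, C4-C2 drops to a single bond and C1-C3 drops to a single bond.

The step drawn here, read from left to right, is a [1,5]-sigmatropic shift of a boryl group around a cyclopentadiene ring. The two sides of this step are mirror images of one molecule, which a drawing without stereo marks does not show: the step is degenerate.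

The forecaster reasoned that the two ends were close to mirror images. It reasoned that the transition state should sit in the middle of the path, with B7 about equidistant from C4 and C5. The forecaster expected B7-C5 to lengthen as B7-C4 shortened in one motion, with neither bond leading. A single stage was expected for the path. The forecaster expected the vacant orbital on boron and the soft carbon-boron bonds to make the shift cheap. The two oxygens on boron should blunt that orbital and push the barrier up somewhat, while the furan ring should ease it slightly. From these the forecaster inferred a figure for the barrier.

Now test each claim against the calculation. The level is B3LYP-D3(BJ)/def2-SVP in the gas phase, the energies are given in electronic energy and a barrier is counted from the minimum at the reactant end of the path, unless something else is named. Charges are IAO charges and bond orders are Wiberg bond orders in the IAO basis.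

How is B7 divided between C5 and C4 on the way? 50% into the stretch of the path in which the bonds change, the electronic energy at B3LYP-D3(BJ)/def2-SVP in the gas phase stands at 14.1 kcal/mol above the minimum at the reactant end of the path; B7-C4 is 1.77 Å long (bond order 0.51), B7-C5 is 1.77 Å long (0.52).

Where does the transition state lie? 51% of the stretch of the path in which the bonds change lies before the transition state. The blind forecast that the transition state would be central holds: the two forming and breaking bonds have made 52% of their change in bond order at the transition state, on average: by that measure (under 40% early, over 60% late) it is central; where it lies on the way, in per cent of the stretch, is another measure.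

How high is the climb? The calculation reports a barrier that comes to 14.4 kcal/mol above the minimum at the reactant end of the path, in electronic energy at ωB97M-V/def2-TZVP//B3LYP-D3(BJ)/def2-SVP in the gas phase. Right beside it stands a barrier that comes to 14.1 kcal/mol above the minimum at the reactant end of the path, in electronic energy at B3LYP-D3(BJ)/def2-SVP in the gas phase. The blind forecast of 22.0 kcal/mol for the barrier in electronic energy above the minimum at the reactant end of the path at B3LYP-D3(BJ)/def2-SVP in the gas phase lies 7.9 kcal/mol over the calculated value.

How many stages does the path have? The blind forecast that the path would run in one stage holds: the path has a single stage.

Do the two boron-carbon bonds change together? B7-C4 is half changed at 48% of the stretch of the path in which the bonds change, and B7-C5 is half changed at 53% of that stretch. The blind forecast that the two bonds would change together along the path is left without a verdict here.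

Look once more at B7-C4 and B7-C5. 99% into the stretch of the path in which the bonds change, the electronic energy at B3LYP-D3(BJ)/def2-SVP in the gas phase stands at 3.2 kcal/mol above the minimum at the reactant end of the path; B7-C4 is 1.59 Å long (bond order 0.86), B7-C5 is 2.27 Å long (0.10). The point at 99% of that stretch is not the path's end: its energy stands 2.3 kcal/mol above the minimum at the product end of the path. The calculation finds a 0.9 kcal/mol reaction energy between the minima at the two ends of the path, in electronic energy at B3LYP-D3(BJ)/def2-SVP in the gas phase.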